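What could the forecaster see? It had the drawn structures, the bonds that change, the level and the medium. Every number of the calculation stayed hidden from it.

The reaction as drawn is `COCC(C)(C)[CH:9]=[O+:1][BH3-:7]>>COCC(C)(C)[CH2:9][O:1][BH2:7]`.

The step drawn here, read from left to right, is a hydride shift from boron to carbon in the Lewis adduct of a borane and a carbonyl compound.

What can be read off the drawing? In the reactant, O1 carries a formal positive charge and is doubly bonded to C9. B7 carries a formal negative charge and holds three hydrogens, among them H7. C9 holds one hydrogen and a quaternary carbon, which bears two methyl groups and a methoxymethyl group. In the product, H7-C9 forms, B7-H7 breaks and C9-O1 drops to a single bond. The formal charges are gone, and O1 stands between C9 and B7.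

What barrier would one expect from this? The forecaster reasoned that the charged oxygen would make C9 strongly electrophilic and the hydrides on boron hydridic. It judged the ether oxygen too remote to take part. The forecaster argued that the quaternary neighbour would matter only moderately as well. The forecaster thought that the angles forced on the cyclic arrangement of B7, O1, C9 and H7 would be the main contributor to the barrier. It expected the polarised partners to keep that barrier low. It also reasoned that trading a weak boron-hydrogen bond for a strong carbon-hydrogen bond and a covalent boron-oxygen bond would give a large driving force, and that this force should help in the same direction. The forecaster concluded that these opposing effects would settle on one definite barrier.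

What should the saddle point look like? The forecaster reasoned that a step with so large a driving force should have a saddle point that is not late. It argued that the small cycle would still force both partial bonds to be substantially formed. The forecaster concluded that the transition state would be central. It expected B7-H7 to be clearly stretched at that point. It expected H7-C9 to be still long there.

Does a saddle point connect the two ends? The calculation locates one with a single imaginary frequency of 239i cm-1, and along the path the bonds change in one stage.

Where does the bond to boron stand? The reactant has B7-H7 at 1.22 Å at the reactant end of the path, and the optimised saddle point has B7-H7 at 1.24 Å at the transition state. The forecast of 1.38 Å for B7-H7 is 0.14 Å longer than the calculated value.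

And the bond to carbon? The product holds H7-C9 at 1.10 Å at the product end of the path, and the saddle point has H7-C9 at 2.10 Å at the transition state. The forecast of 1.45 Å for H7-C9 is 0.65 Å shorter than the calculated value.

How high is the climb? The level is ωB97M-V/def2-TZVP//B3LYP-D3(BJ)/def2-SVP in the gas phase and the energies are given in free energy (harmonic, 1 atm), unless something else is named; a barrier is counted from the reactant at its lowest located minimum. The barrier in free energy (harmonic, 1 atm) above the reactant at its lowest located minimum in the gas phase, always with the saddle point and the minima on both sides as optimised at B3LYP-D3(BJ)/def2-SVP, comes to 14.5 kcal/mol at B3LYP-D3(BJ)/def2-SVP, 13.8 kcal/mol at B3LYP-D3(BJ)/6-31G(d), 12.5 kcal/mol at M06-2X/6-311+G(d,p), 13.9 kcal/mol at ωB97X-D/def2-SVP and 12.8 kcal/mol at ωB97M-V/def2-TZVP. The blind forecast of 12.0 kcal/mol for the barrier in free energy (harmonic, 1 atm) above the reactant at its lowest located minimum at ωB97M-V/def2-TZVP//B3LYP-D3(BJ)/def2-SVP in the gas phase lies 0.8 kcal/mol under the calculated value and counts as a hit.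

What does a surrounding continuum do to that climb? Going from the gas phase to the SMD (solvation model based on density) continuum model of toluene at B3LYP-D3(BJ)/def2-SVP, in electronic energy, raises the barrier, counted from the reactant at its lowest located minimum, by 1.7 kcal/mol. For a second medium, going from the gas phase to the SMD (solvation model based on density) continuum model of acetonitrile at B3LYP-D3(BJ)/def2-SVP, in electronic energy, raises the barrier, counted from the reactant at its lowest located minimum, by 3.7 kcal/mol.

Where do the two ends of the step lie relative to each other? The whole step comes out at a -35.6 kcal/mol reaction energy in free energy (harmonic, 1 atm) between the separate, relaxed molecules of the two sides at ωB97M-V/def2-TZVP//B3LYP-D3(BJ)/def2-SVP in the gas phase.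

Where does the charge sit on the way to the saddle point? By bond order is meant the Wiberg bond order in the IAO basis, by charge the IAO charge, at B3LYP-D3(BJ)/def2-SVP. Boron enters with -0.25 e on B7 at the reactant end of the path and stands at -0.20 e on B7 at the transition state. The travelling hydrogen enters with -0.02 e on H7 at the reactant end of the path and stands at -0.03 e on H7 at the transition state. The carbon enters with 0.28 e on C9 at the reactant end of the path and stands at 0.32 e on C9 at the transition state.

How far have the bonds come at the saddle point? The structure there carries H7-C9 with a bond order of 0.06 and B7-H7 with a bond order of 0.88. The two bonds at O1 show C9-O1 with a bond order of 1.52 and B7-O1 with a bond order of 0.55. Now the vibration that crosses the saddle point: of the stretching of the two forming and breaking bonds in the imaginary mode, H7-C9 makes up 99%. Set against the two ends of the path, H7-C9 stands at 4% of its change in bond order at the transition state, and B7-H7 stands at 9% of its change in bond order. On average the two forming and breaking bonds stand at 6% of their change in bond order. The blind forecast that the transition state would be central does not hold: the saddle point is early.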